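`[NH:2]([C:7](=[O:4])[c:6]1ccccc1)[c:1]1c2c(C(C)(C)N(Cc3c(cccc3F)F)C2)[nH][n:5]1`

The core is a pyrazole fused along a carbon-carbon edge to a second five-membered ring, which holds a ring nitrogen, a methylene and a carbon bearing two methyl groups. That ring nitrogen carries a benzyl group with fluorines at both ortho positions. The pyrazole carbon C1 carries the amide nitrogen N2, whose carbonyl carbon C7 bears a phenyl ring. The molecule is drawn here: `[NH:2]([C:7](=[O:4])[c:6]1ccccc1)[c:1]1c2c(C(C)(C)N(Cc3c(cccc3F)F)C2)[nH][n:5]1`

The step is a turn about the bond from carbon to nitrogen in an N-aryl amide. The moving part is C7-N2, with H2 on N2 and O4 on C7. The source of both geometries and energies is the neural network potential OrbMol v2.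

The forecaster reasoned that turning C7-N2 breaks the overlap of the nitrogen lone pair with the carbonyl, the main cost in any secondary amide. That cost was judged to be reduced here, as the lone pair on N2 is also shared with the pyrazole through C1 and the phenyl on C7 donates into the carbonyl, though the forecaster was probably mistaken to call the pyrazole electron-poor, since the ring as a whole is usually classed as electron-rich. The starting form was read as the favoured trans amide, with H2 opposite O4 and the pyrazole on the oxygen side, and the forecaster thought its coplanar ring and a weak contact between O4 and the methylene hydrogens would be lost at the saddle, pushing the barrier up a little. The end form, with the two rings crowded together, was placed somewhat higher, with only a mild effect on the barrier. At the saddle the forecaster pictured N2 pyramidalised, the phenyl conjugating better with the carbonyl and the difluorobenzyl group too remote to matter. The axis was expected to stretch almost to a single bond, with N2 still attached to an unsaturated ring carbon. Weighing these points, the forecaster settled on a barrier somewhat below that of a plain secondary amide.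

The calculated path runs as follows. The side of O4 is held by C1 in the form it leaves and by H2 in the form it reaches. The torsion angle O4-C7-N2-H2 passes from about 170° in the form it leaves to 69° at the saddle point and to about 10° in the form it reaches. The torsion angle O4-C7-N2-C1 runs from about 0° in the form it leaves to -57° in the transition structure and to about -165° in the form it reaches. At the saddle point C1 and H2 straddle the carbonyl plane and lean toward O4. C7-N2 is 1.45 Å at the saddle, against 1.36 Å in the form it leaves and 1.37 Å in the form it reaches. The guess of 1.44 Å for the axis at the transition state lay 0.01 Å too short. The sum of the three bond angles at N2 is 359° in the form it leaves, about 335° at the saddle and 360° in the form it reaches. C7-O4 is 1.22 Å in the form it leaves, 1.20 Å at the saddle point and 1.22 Å in the form it reaches. The potential was fitted to ωB97M-V with def2-TZVPD. The group joined through C1-N2 turns as well. The tilt about C1-N2, counted from flat, is about 10° in the form it leaves, about 35° in the transition structure and about 25° in the form it reaches. C7-C6 turns as well on the way.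

Barriers start from the starting form, in gas-phase electronic energy. The rotation needs a climb of 14.9 kcal/mol to the saddle point. The path began from one starting conformer. The forecast of 15.5 kcal/mol for the barrier proved 0.6 kcal/mol too high. The end minus the start comes to 0.1 kcal/mol, and the two count as level. Just one of the two paths over the top was computed.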